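`C[N+:6](=[CH2:7])[N-:8]C(=O)C(F)(F)F.CO/[CH:9]=[CH:3]/C`

Two bonds have to be made, C7-C3 and N8-C9, and none has to be broken outright, in the reaction as drawn: `C[N+:6](=[CH2:7])[N-:8]C(=O)C(F)(F)F.CO/[CH:9]=[CH:3]/C>>CO[C@H:9]1[N:8](C(=O)C(F)(F)F)[N:6](C)[CH2:7][C@@H:3]1C`. As drawn, from left to right, this step is a 1,3-dipolar cycloaddition of an azomethine imine to an alkene.

The azomethine imine is an open chain of three atoms, C7, N6 and N8. C7 is a methylene end, double-bonded to N6. N6 bears a methyl group and the formal positive charge. N8, singly bonded to N6, bears the formal negative charge and a trifluoroacetyl group, attached through its carbonyl carbon. The alkene is an enol ether, methyl propenyl ether, and its double bond joins C9 and C3. C9 bears a methoxy group and one hydrogen, C3 a methyl group and one hydrogen, and the methoxy and methyl groups are drawn trans to each other.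

On the product side stands one neutral molecule, a pyrazolidine: a saturated ring of five atoms with two nitrogens next to each other. Its ring runs C9, N8, N6, C7, C3 and closes back on C9. The new bond C7-C3 joins the methylene end to the carbon with the methyl group, and the new bond N8-C9 joins the acylated nitrogen to the carbon with the methoxy group. C7-N6 drops to a single bond, and C3-C9 drops to a single bond. The formal charges on N6 and N8 are gone. C9 now carries oxygen and nitrogen on the same carbon. C9 and C3 are stereocentres in the product, each with the configuration given in its structure.

Each reaction energy is taken between the separate, relaxed molecules of the two sides; all energies are electronic energies in the gas phase; the two levels differ in how the energy is computed, not in the structures: the geometries are those of B3LYP-D3(BJ)/def2-SVP. From B3LYP/def2-SVP to B3LYP-D3(BJ)/def2-SVP this step's reaction energy goes from -37.8 kcal/mol to -47.1 kcal/mol: the reaction energy shifts by -9.3 kcal/mol. Among the 238 steps counted for this class, the shift has a median of -8.8 kcal/mol, eight of ten from -10.7 kcal/mol to -7.3 kcal/mol; this step, one of those counted, lies inside that span. For a further step in this class, its reaction energy at B3LYP/def2-SVP less 8.8 kcal/mol stands for the one at B3LYP-D3(BJ)/def2-SVP, with a margin of 1.9 kcal/mol, as far as that span reaches from the median; the margin is on the shift between the two levels alone, not on how accurate either level is. For this step the rule yields -37.8 kcal/mol less 8.8 kcal/mol, that is -46.6 kcal/mol; the calculation at B3LYP-D3(BJ)/def2-SVP has -47.1 kcal/mol; the difference, 0.5 kcal/mol, is inside the margin.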